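`N=[C:3]=[N:4]C/[CH:1]=[CH:8]\N`

Among C1, C3, N4 and C8, which bonds have to be made and which double bonds have to give way in `N=[C:3]=[N:4]C/[CH:1]=[CH:8]\N>>[H]/N=[C:3]1/[N:4]2C[CH:1]2[CH:8]1N`? In this step, as in every member of its class, a carbon-carbon bond forms, a carbon-nitrogen bond forms, a carbon-carbon double bond becomes a single bond and a carbon-nitrogen double bond becomes a single bond; the members are steps that start from one molecule, all from a public data set and recomputed here. For the class it counts which bonds change and which of them share an atom, nothing else in the molecule; no member has more than 9 non-hydrogen atoms.

What is the reactant? It is an open chain of seven non-hydrogen atoms. At one end stands a carbodiimide unit: C3 is doubly bonded to N4 and to a terminal nitrogen that carries one hydrogen. N4 carries a methylene group, which links it to C1. C1 and C8 share a carbon-carbon double bond, each carries one hydrogen, and C8 also carries an amino group. As drawn, the methylene group and the amino group stand on the same side of that double bond.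

Which atoms pair up? C8-C3 forms, and C1-N4 forms. C8-C1 drops to a single bond, and N4-C3 drops to a single bond.

What is new in the product? It has two rings that share C1-N4: a four-membered ring of C1, C8, C3 and N4, and a three-membered ring of C1, N4 and the methylene carbon. C3 now bears an exocyclic imine group, C8 is a saturated ring carbon with its amino group, and N4 has three single bonds.

The geometries come from B3LYP-D3(BJ)/def2-SVP; the barriers, electronic energies in the gas phase, count from the minimum at the reactant end of the path. -1.4 kcal/mol: by so much this step's barrier moves from B3LYP/def2-SVP, 67.0 kcal/mol, to B3LYP-D3(BJ)/def2-SVP, 65.6 kcal/mol. Among the 91 steps of its class computed alike the median move is -0.4 kcal/mol; between -1.6 kcal/mol and +0.5 kcal/mol lie eight of ten: this step lies inside that span. In the median the class hardly moves, by -0.4 kcal/mol: what matters is the allowance; the barrier at B3LYP-D3(BJ)/def2-SVP of a next step computed alike is estimated by its barrier at B3LYP/def2-SVP with the class's median added, give or take 1.2 kcal/mol: in the class itself that held for eight of ten or more of the steps. Left as it stands, this step's 67.0 kcal/mol at B3LYP/def2-SVP lies 1.4 kcal/mol from its barrier at B3LYP-D3(BJ)/def2-SVP; adding the median gives 66.6 kcal/mol and leaves 1.0 kcal/mol: within the allowance. This step belongs to the 91 steps counted.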